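`CCC[C:9]#[N+:2][S-:5].FC(F)[C:8]#[CH:4]`

A propyl chain sits on C9 of one reactant and a difluoromethyl group sits on C8 of the other, while C4, the neighbour of C8, carries one hydrogen, and N2 and S5 carry no substituent. The propyl-bearing molecule is `CCC[C:9]#[N+:2][S-:5]`. It is drawn as an open chain of three heavy reacting atoms, with C9 triple-bonded to N2 and N2 singly bonded to S5; N2 bears a formal positive charge and S5 a formal negative one. The propyl chain is joined to C9 through its methylene end. The other molecule is `FC(F)[C:8]#[CH:4]`, a propyne with two fluorines and one hydrogen on its saturated carbon, and here C8 and C4 are the two carbons of the triple bond. The two molecules meet at both ends of each reacting unit: C9-C4 forms between the propyl-bearing carbon and the hydrogen-bearing carbon, and in the same step S5-C8 forms between the sulfur and the carbon that bears the difluoromethyl group. C9-N2 and C4-C8, each drawn triple in its reactant, remain in place as ring bonds. The product is `CCC[c:9]1[cH:4][c:8](C(F)F)[s:5][n:2]1`, an isothiazole: a five-membered ring of three carbons, one nitrogen and one sulfur, drawn with no formal charge. Going round the ring, the atoms run S5, C8, C4, C9, N2 and back to S5, so nitrogen and sulfur stay neighbours, as they were in the reactant. The propyl chain remains on C9, next to N2. The difluoromethyl group remains on C8, next to S5. The hydrogen remains on C4, the ring carbon between C8 and C9.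

As drawn, this reaction is a 1,3-dipolar cycloaddition of a nitrile sulfide to an alkyne; a card of that class is counted over 41 such reactions that we have computed ourselves, each with a path that joins its two ends; all of them are computed here along the path that bonds the substituted carbon of the alkyne to the sulfur end of the dipole, and pair a nitrile sulfide with a terminal alkyne. The level is ωB97M-V/def2-TZVP//B3LYP-D3(BJ)/def2-SVP in the gas phase, the energies are electronic, and a barrier counts from the separated molecules. The card's barriers have a median of 8.4 kcal/mol; eight of ten lie between 5.6 kcal/mol and 11.5 kcal/mol. With each member left out in turn, the median of the others misses its barrier by 1.9 kcal/mol on the mean and comes within two kcal/mol for 44% of them. This reaction's own estimate, made without it, is 8.4 kcal/mol. Computed for this reaction itself, the barrier is 8.5 kcal/mol. Against the card's middle eight tenths this barrier lies inside the span. The estimate is 0.1 kcal/mol too low; this miss is smaller than the card's mean error, 1.9 kcal/mol. At the saddle point, C9-C4 measures 2.16 Å to 2.36 Å in eight of ten of the card's reactions, 2.24 Å by the card's estimate and 2.31 Å in the calculation; S5-C8 measures 2.71 Å to 3.32 Å in eight of ten of the card's reactions, 2.85 Å by the card's estimate and 2.76 Å in the calculation. By how far its bonds have changed, this is an early transition state.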